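`C[S@:9](=O)Cc1ccccc1.C[C:2](=[O:6])[O:7][OH:3]`

I look at the sulfur before anything else. S9 carries a methyl group, a benzyl group and one oxygen. Now the partner. O3 sits at the end of a peroxide chain: it holds H3 and is joined to O7. O7 is joined to C2, and C2 also bears a methyl group and the carbonyl oxygen O6. I write the step down as drawn: `C[S@:9](=O)Cc1ccccc1.C[C:2](=[O:6])[O:7][OH:3]>>C[S@:9](=O)(Cc1ccccc1)=[O:3].C[C:2]([OH:6])=[O:7]`. As drawn, from left to right, this step is an oxidation of a sulfoxide to a sulfone by a peracid.

I commit to the bookkeeping now. S9-O3 forms and H3-O6 forms. O3-H3 breaks and O3-O7 breaks. That makes two bonds formed and two broken. On the drawing, O7-C2 rises to a double bond and C2-O6 drops to a single bond.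

How high should the barrier be? The forecaster reasoned that the oxygen on S9 would make the sulfur lone pair less available. It expected a barrier above that of a sulfide oxidation by the same reagent. The forecaster argued that a weak O3-O7 bond polarized by the acetyl group would keep the barrier from climbing much further.

And how much energy should the step release? The forecaster reasoned that a weak oxygen-oxygen single bond would be traded for a very strong sulfur-oxygen bond. It expected a strongly exothermic step. The forecaster mistakenly thought the second sulfur-oxygen bond would be a little weaker than the first, though a sulfone's sulfur-oxygen bond is in fact stronger than a sulfoxide's. On that mistaken premise, it expected the step to be slightly less exothermic than a sulfide oxidation.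

I need an energy now. Unless something else is named, an energy here is an electronic energy at ωB97M-V/def2-TZVP on geometries from B3LYP-D3(BJ)/def2-SVP in the gas phase, and a barrier is counted from the separated molecules. For this saddle point the calculation finds a barrier of 17.4 kcal/mol in electronic energy above the separated molecules at ωB97M-V/def2-TZVP//B3LYP-D3(BJ)/def2-SVP in the gas phase. The blind forecast of 19.0 kcal/mol for the barrier in electronic energy above the separated molecules at ωB97M-V/def2-TZVP//B3LYP-D3(BJ)/def2-SVP in the gas phase lies 1.6 kcal/mol over the calculated value and counts as a hit.

Next I keep the geometries and change the method. Keeping the structures of the saddle point and of the minima on both sides as B3LYP-D3(BJ)/def2-SVP gave them, the barrier in electronic energy above the separated molecules in the gas phase is 5.1 kcal/mol at B3LYP-D3(BJ)/def2-SVP, 19.2 kcal/mol at M06-2X/6-311+G(d,p), 21.1 kcal/mol at M06-2X/def2-TZVP, 16.7 kcal/mol at ωB97X-D/def2-TZVP and 17.4 kcal/mol at ωB97M-V/def2-TZVP. I take the shifts one at a time, each against the level that made the geometry. Going from B3LYP-D3(BJ)/def2-SVP to M06-2X/6-311+G(d,p)//B3LYP-D3(BJ)/def2-SVP, in electronic energy in the gas phase, raises the barrier, counted from the separated molecules, by 14.1 kcal/mol. Then comes the second comparison: going from B3LYP-D3(BJ)/def2-SVP to M06-2X/def2-TZVP//B3LYP-D3(BJ)/def2-SVP, in electronic energy in the gas phase, raises the barrier, counted from the separated molecules, by 16.0 kcal/mol. The third comparison is this one: going from B3LYP-D3(BJ)/def2-SVP to ωB97X-D/def2-TZVP//B3LYP-D3(BJ)/def2-SVP, in electronic energy in the gas phase, raises the barrier, counted from the separated molecules, by 11.6 kcal/mol.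

Where does the step lead? The path's ends show a reaction energy of -65.6 kcal/mol in electronic energy between the minima at the two ends of the path at B3LYP-D3(BJ)/def2-SVP in the gas phase. They also show a reaction energy of -79.1 kcal/mol in electronic energy between the minima at the two ends of the path at ωB97M-V/def2-TZVP//B3LYP-D3(BJ)/def2-SVP in the gas phase. The separated molecules show a reaction energy of -71.3 kcal/mol in electronic energy between the separate, relaxed molecules of the two sides at ωB97M-V/def2-TZVP//B3LYP-D3(BJ)/def2-SVP in the gas phase. The blind forecast of -64.0 kcal/mol for the reaction energy in electronic energy between the separate, relaxed molecules of the two sides at ωB97M-V/def2-TZVP//B3LYP-D3(BJ)/def2-SVP in the gas phase lies 7.3 kcal/mol over the calculated value.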